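`C[C:6](=[CH2:11])/[CH:9]=[CH:8]\[CH:5]=[CH:4]/[C:10](Cl)=[CH2:3]`

A: C11-C3 has to form, joining the two methylene ends of the chain, in `C[C:6](=[CH2:11])/[CH:9]=[CH:8]\[CH:5]=[CH:4]/[C:10](Cl)=[CH2:3]>>C/[C:6]1=[CH:9]/[CH:8]=[CH:5]\[CH:4]=[C:10](\Cl)[CH2:3][CH2:11]1`. Nothing is drawn as breaking. C11-C6, C9-C8, C5-C4 and C10-C3 each drop to a single bond, while C6-C9, C8-C5 and C4-C10 each rise to a double bond.

B: Which groups sit on or next to the reacting atoms?

A: A methyl group stands on C6, next to C11, and a chlorine stands on C10, next to C3. The product is a ring of eight carbon atoms.

B: Then to the saddle point. How long is the new contact there?

A: For what comes next, bond orders are Wiberg bond orders in the IAO basis and charges are IAO charges, at B3LYP-D3(BJ)/def2-SVP. The optimised structure has a C11-C3 distance of 2.36 Å at the transition state, against a C11-C3 distance of 1.53 Å at the product end of the path.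

B: And where does that place the saddle point between the two ends of the path?

A: The calculation finds C11-C3 with a bond order of 0.27 at the transition state, and C11-C3 has covered 23% of the way to its product bond order. In short, this is an early transition state.

B: What has happened along the chain between the two methylene ends by then?

A: The three bonds that become double stand at C6-C9 with a bond order of 1.27 at the transition state, C8-C5 with a bond order of 1.31 and C4-C10 with a bond order of 1.28. The two outer double bonds show C11-C6 with a bond order of 1.55 and C10-C3 with a bond order of 1.56, and the two inner ones show C9-C8 with a bond order of 1.54 and C5-C4 with a bond order of 1.53.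

B: Does charge pass from one methylene end to the other on the way there?

A: One end has C11 with a charge of -0.27 e at the reactant end of the path and C11 with a charge of -0.25 e at the transition state. The other end has C3 with a charge of -0.28 e at the reactant end of the path and C3 with a charge of -0.26 e at the transition state.

B: How do we class this step, and what must a reader keep in mind about it?

A: As drawn, from left to right, this step is an 8 pi electrocyclic ring closure of an octatetraene. The barrier is counted from the lowest conformer of the tetraene; the reactant end of the computed path is a coiled form of the chain that lies above that conformer, so a height counted from that end is smaller and is not the barrier of the reaction.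

B: How high is the climb, then?

A: For the energies, the level is ωB97M-V/def2-TZVP//B3LYP-D3(BJ)/def2-SVP in the gas phase, the energies are given in enthalpy and a barrier is counted from the reactant at its lowest located minimum, unless something else is named. The step has an 8.8 kcal/mol barrier at ωB97M-V/def2-TZVP//B3LYP-D3(BJ)/def2-SVP in the gas phase, in enthalpy, above the reactant at its lowest located minimum.

B: And where does the step end?

A: The ring closes with a reaction energy of -22.1 kcal/mol at ωB97M-V/def2-TZVP//B3LYP-D3(BJ)/def2-SVP in the gas phase, in enthalpy, between the reactant and the product, each at its lowest located minimum.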